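Take this step with me, reading the drawing as you go: `O=[C:4]1[CH2:5][C@:3](c2ccccc2)(c2cccnc2)[O:9]1>>O=[C:4]=[O:9].c1ccc([C:3](c2cccnc2)=[CH2:5])cc1`. What sits on C3? You find a phenyl ring and a pyridine ring, the latter joined through the ring carbon meta to its nitrogen, and C3 also carries O9 and C5. The drawing marks C3 as a stereocentre. And what sits next door? C5 is a methylene carbon with two hydrogens, and C4 is a carbonyl carbon, with an oxygen outside the ring double-bonded to it and O9 singly bonded to it. The step drawn here, read from left to right, is a loss of carbon dioxide from a beta-lactone ([2+2] cycloreversion to an alkene).

What does the left side contain? The reactant, `O=[C:4]1[CH2:5][C@:3](c2ccccc2)(c2cccnc2)[O:9]1`, has three rings: a ring of four atoms, a phenyl ring and a pyridine ring. Which bonds are gone on the right? C5-C4 breaks, and C3-O9 breaks. The ring is cut at two places, and one molecule gives two. What becomes of the carbonyl end? O9-C4 rises to a double bond, and C4 now has two double-bonded oxygens, one of them O9, in `O=C=O`. And the other end? C5-C3 rises to a double bond, and `[CH2:5]=[C:3](c1ccccc1)c1cccnc1` is an alkene with a terminal methylene at C5. Now look at C3 on the product side: you see three neighbours and a double bond, and that molecule has no stereocentre.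

Electronic energies in the gas phase are used throughout; by reaction energy is meant the difference between the separate, relaxed molecules of the two sides; one set of geometries, optimised at B3LYP-D3(BJ)/def2-SVP, serves both levels. At B3LYP-D3(BJ)/def2-SVP this step's reaction energy is -12.2 kcal/mol; at B3LYP-D3(BJ)/def2-TZVP it is -18.2 kcal/mol; the shift is -6.0 kcal/mol. Within the class, over 172 counted steps, the shift has its median at -6.0 kcal/mol; -6.7 kcal/mol to -5.1 kcal/mol holds eight of ten; this step is among those counted and lies inside that span. For a further step of this class, take 6.0 kcal/mol off the value at B3LYP-D3(BJ)/def2-SVP, and the result estimates that step's reaction energy at B3LYP-D3(BJ)/def2-TZVP; 0.9 kcal/mol is the margin, that span's farthest reach from its median; the margin tells how well the one level can stand in for the other in this class, not how accurate either is. On this step -12.2 kcal/mol less 6.0 kcal/mol gives -18.2 kcal/mol, which is the value computed at B3LYP-D3(BJ)/def2-TZVP to the tenth.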